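I read the groups off the drawing: `Cl[C:9]1=[CH:6][CH:4]=[CH:1]C1.FC(F)[CH:5]=[O:7]>>FC(F)[C@H:5]1[C@@H:1]2C[C@@:9](Cl)([CH:6]=[CH:4]2)[O:7]1`. A chlorine sits on C9. A ring methylene links C9 to C1. The difluoromethyl group sits on C5, the carbonyl carbon, and O7 is the carbonyl oxygen. The step drawn here, read from left to right, is a hetero-Diels-Alder reaction of a diene with a heterodienophile. I commit to the bonds now. C1-C5 forms. C9-O7 forms. C4-C6 rises to a double bond. C1-C4 drops to a single bond. C6-C9 drops to a single bond. C5-O7 drops to a single bond.

How high is the climb? From the structures one would expect the difluoromethyl group to make the carbonyl carbon more electrophilic. The forecaster reasoned that the chlorine on C9 would raise the filled orbital of the diene. Both effects should speed the step. The forecaster reasoned that two pi bonds would give way to two sigma bonds. It expected the bicyclic framework and the lost carbonyl pi bond to take back part of that gain.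

Now I need a convention. Energies are given in electronic energy at ωB97M-V/def2-TZVP//B3LYP-D3(BJ)/def2-SVP in the gas phase and a barrier is counted from the separated molecules, unless something else is named. The saddle point carries a barrier of 12.8 kcal/mol at ωB97M-V/def2-TZVP//B3LYP-D3(BJ)/def2-SVP in the gas phase, in electronic energy, above the separated molecules. The blind forecast of 16.0 kcal/mol for the barrier in electronic energy above the separated molecules at ωB97M-V/def2-TZVP//B3LYP-D3(BJ)/def2-SVP in the gas phase came out 3.2 kcal/mol too high.

I move through the kinds of energy. I add the vibrational ground state and reach a barrier of 14.9 kcal/mol at ωB97M-V/def2-TZVP//B3LYP-D3(BJ)/def2-SVP in the gas phase, in electronic energy with zero-point energy, above the separated molecules. The enthalpy of activation is the heat content of the saddle point minus that of the separated molecules. For that kind I write down a barrier of 14.0 kcal/mol at ωB97M-V/def2-TZVP//B3LYP-D3(BJ)/def2-SVP in the gas phase, in enthalpy, above the separated molecules. The free energy comes next, with a barrier of 28.6 kcal/mol at ωB97M-V/def2-TZVP//B3LYP-D3(BJ)/def2-SVP in the gas phase, in free energy (harmonic, 1 atm), above the separated molecules. I change the standard state and take a barrier of 26.7 kcal/mol at ωB97M-V/def2-TZVP//B3LYP-D3(BJ)/def2-SVP in the gas phase, in free energy (harmonic, 1 M), above the separated molecules. I treat the low modes and find a barrier of 28.9 kcal/mol at ωB97M-V/def2-TZVP//B3LYP-D3(BJ)/def2-SVP in the gas phase, in free energy (low modes after Grimme, 1 atm), above the separated molecules. Both choices at once leave me with a barrier of 27.0 kcal/mol at ωB97M-V/def2-TZVP//B3LYP-D3(BJ)/def2-SVP in the gas phase, in free energy (low modes after Grimme, 1 M), above the separated molecules.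

I keep the geometries and change the level. On the geometries optimised at B3LYP-D3(BJ)/def2-SVP, the saddle point's and those of the minima on both sides, the barrier in electronic energy above the separated molecules in the gas phase comes to 8.7 kcal/mol at B3LYP-D3(BJ)/def2-SVP, 5.8 kcal/mol at PBE0-D3(BJ)/def2-SVP, 13.5 kcal/mol at ωB97X-D/6-311+G(d,p), 15.4 kcal/mol at ωB97X-D/def2-TZVP and 12.8 kcal/mol at ωB97M-V/def2-TZVP. I compare each with the geometry's own level. Here, in electronic energy in the gas phase, the change from B3LYP-D3(BJ)/def2-SVP to PBE0-D3(BJ)/def2-SVP//B3LYP-D3(BJ)/def2-SVP lowers the barrier, counted from the separated molecules, by 2.9 kcal/mol. Next, in electronic energy in the gas phase, the change from B3LYP-D3(BJ)/def2-SVP to ωB97X-D/6-311+G(d,p)//B3LYP-D3(BJ)/def2-SVP raises the barrier, counted from the separated molecules, by 4.8 kcal/mol. Then, in electronic energy in the gas phase, the change from B3LYP-D3(BJ)/def2-SVP to ωB97X-D/def2-TZVP//B3LYP-D3(BJ)/def2-SVP raises the barrier, counted from the separated molecules, by 6.7 kcal/mol.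

Continuum solvent comes last. Going from the gas phase to a conductor-like polarizable continuum model of acetonitrile at B3LYP-D3(BJ)/def2-SVP, in electronic energy, lowers the barrier, counted from the separated molecules, by 1.2 kcal/mol. With the second model, going from the gas phase to the SMD (solvation model based on density) continuum model of acetonitrile at B3LYP-D3(BJ)/def2-SVP, in electronic energy, moves the barrier, counted from the separated molecules, by 0.6 kcal/mol: the two values count as about the same. I turn to the other solvent: going from the gas phase to a conductor-like polarizable continuum model of toluene at B3LYP-D3(BJ)/def2-SVP, in electronic energy, moves the barrier, counted from the separated molecules, by 0.5 kcal/mol: the two values count as about the same. Again with the second model, going from the gas phase to the SMD (solvation model based on density) continuum model of toluene at B3LYP-D3(BJ)/def2-SVP, in electronic energy, moves the barrier, counted from the separated molecules, by 0.3 kcal/mol: the two values count as about the same.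

Where does the step lead? The path ends with a reaction energy of -13.7 kcal/mol at ωB97M-V/def2-TZVP//B3LYP-D3(BJ)/def2-SVP in the gas phase, in electronic energy, between the minima at the two ends of the path. I note a reaction energy of -8.1 kcal/mol at B3LYP-D3(BJ)/def2-SVP in the gas phase, in electronic energy, between the minima at the two ends of the path. I also find a reaction energy of -19.2 kcal/mol at ωB97M-V/def2-TZVP//B3LYP-D3(BJ)/def2-SVP in the gas phase, in electronic energy, between the separate, relaxed molecules of the two sides. The blind forecast of -16.0 kcal/mol for the reaction energy in electronic energy between the separate, relaxed molecules of the two sides at ωB97M-V/def2-TZVP//B3LYP-D3(BJ)/def2-SVP in the gas phase came out 3.2 kcal/mol too high.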